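Let us start with what the forecaster had in front of it: the structures, the bonds that change, the level, the medium and the question asked. It had no number from the calculation. We write the reaction on the board: `c12c(CC[N:1](CCCCC)C1)n(c(CC(C)(C)C)n2)CC1CC1.c1c(ccc(c1)F)[CH2:8][Br:9]>>CCCCC[N@+:1]1([CH2:8]c2ccc(F)cc2)CCc2c(nc(CC(C)(C)C)n2CC2CC2)C1.[Br-:9]`. What happens here is a substitution of halide by a tertiary amine.

Let us read the left side. The substrate holds a six-membered ring fused to a five-membered ring with two nitrogens. The five-membered ring bears a neopentyl group and a cyclopropylmethyl group. The pentyl chain stands on N1, a ring nitrogen with three carbon neighbours. In the fluorobenzyl bromide, C8 is a methylene carbon between the fluorinated ring and Br9. N1-C8 forms and C8-Br9 breaks. On the right, N1 bears a positive charge and Br9 is bromide.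

The forecaster thought N1 a fairly basic amine. The forecaster judged that the ring around N1 would tie back two substituents and leave the nitrogen open to attack. The forecaster reasoned that the ring beside C8 should lower the electronic barrier below that of a simple alkyl halide. The forecaster argued that two molecules coming together would pay a cost in translational and rotational entropy. It reasoned that the free-energy barrier should be the electronic barrier plus that cost. The forecaster expected C8-Br9 to be stretched beyond its normal length. It expected N1-C8 to be clearly longer than in the product. It reasoned that a benzylic transition state should keep both distances fairly long.

Now we turn to the calculation. A neural network potential named OrbMol v2 gave the energies and coordinates. The scale is gas-phase free energy (low modes treated after Grimme, 298 K, 1 atm), from the separated molecules, if nothing else is said.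

How high is this step? We write down a barrier that comes to 33.6 kcal/mol. The blind forecast of 24.0 kcal/mol for the barrier was 9.6 kcal/mol too low. One initial conformer underlies the barrier.

Next we ask about the two molecules and the two bonds at the saddle point. GFN2-xTB provided the Wiberg bond orders and the charges. The substrate has given up charge at the transition state, and the fluorobenzyl bromide has taken up charge at the transition state. The same structure has N1-C8 with a bond order of 0.35 at the saddle point and C8-Br9 with a bond order of 0.44.

Now the lengths, with the bromine side on the board first. Here we note C8-Br9 at 1.97 Å at the reactant end of the path and a C8-Br9 distance of 2.59 Å at the transition state. The guess of 2.50 Å for C8-Br9 lay 0.09 Å too short.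

The nitrogen side gets its own line, with N1-C8 of length 1.53 Å at the path's end and an N1-C8 distance of 2.00 Å at the saddle point. The forecast of 2.12 Å for N1-C8 ended up 0.12 Å too long. The potential was built to copy ωB97M-V with def2-TZVPD.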